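Which bonds between the named atoms have to be made and broken in the reaction `[CH3:6][OH:3].COC[C:7](c1ccc(C(F)(F)F)cc1)=[O:8]>>[CH2:6]=[O:3].COC[C@@H:7](c1ccc(C(F)(F)F)cc1)[OH:8]`?

As drawn, from left to right, this step is an uncatalysed transfer of two hydrogens from an alcohol to a carbonyl group.

Two bonds have to be made, H6-C7 and H3-O8, and two have to be broken, H6-C6 and O3-H3, while C6-O3 and C7-O8 change their bond order. The alcohol is methanol, `[CH3:6][OH:3]`: C6 carries three hydrogens, one of them named H6, and a single bond to O3, which carries H3. The carbonyl partner is a ketone, `COC[C:7](=[O:8])c1ccc(C(F)(F)F)cc1`, in which C7 has a double bond to O8 and two carbon substituents. One substituent is a methoxymethyl group, a methylene carbon joined to an ether oxygen that bears a methyl group. The other is a benzene ring with a trifluoromethyl group in the para position relative to C7. These two substituents carry no labelled atom in the drawing, and none of their bonds stands among those that change.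

Both transferred hydrogens come from methanol, from two different atoms. H6 passes from carbon to carbon, from C6 to C7. H3 passes from oxygen to oxygen, from O3 to O8. The H6-C6 and O3-H3 bonds break, and C6-O3 rises to a double bond. The H6-C7 and H3-O8 bonds form, and C7-O8 drops to a single bond.

New on the product side are formaldehyde, `[CH2:6]=[O:3]`, with its double bond between C6 and O3, and the secondary alcohol `COC[C@H:7]([OH:8])c1ccc(C(F)(F)F)cc1`, where C7 now bears the former H6, O8 is a hydroxyl oxygen bearing the former H3, and C7 is drawn as a stereocentre of one defined configuration. All four species are drawn neutral, and both sides of the reaction hold the same atoms.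

Counted from the separated molecules; in this class two molecules meet at the saddle point; all at B3LYP-D3(BJ)/def2-SVP, geometries and harmonic frequencies too, as ideal gases at 298.15 K and 1 atm each. A Gibbs free energy of activation adds to the electronic barrier the changes in zero-point energy, thermal enthalpy and, times minus the temperature, entropy. This reaction's barrier: 23.6 kcal/mol in electronic energy, 32.7 kcal/mol in free energy; the correction is +9.1 kcal/mol. Two molecules become one unit at the saddle point, so free motion turns into vibration: the entropy term alone comes to +12.9 kcal/mol. 91 reactions of the class are counted: their median correction is +9.7 kcal/mol, and four of five run from +8.9 kcal/mol to +10.4 kcal/mol; here it lies inside that range. Among these reactions a correction of +9.7 kcal/mol brought the electronic barrier to the one in free energy, within a margin of 0.8 kcal/mol, in at least four cases in five. This reaction's own sum, 33.3 kcal/mol, misses the computed 32.7 kcal/mol by 0.6 kcal/mol: inside the margin. This step's electronic barrier is better taken from ωB97M-V/def2-TZVP, which on the same geometries gives 32.2 kcal/mol.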